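`C[C@H:5](O)[C@@H:7](O)[C@H:6](C)[O:9]N`

Let us start with what is on the board. C5 carries a methyl group and a hydroxyl group. C7 carries a hydroxyl group and sits between C5 and C6. C6 carries a methyl group and the oxygen O9, and O9 in turn is bound to a nitrogen that ends the chain. The reaction we want to think through is `C[C@H:5](O)[C@@H:7](O)[C@H:6](C)[O:9]N>>C[C@H:5](O)[C@H:6](C)[C@@H:7](O)[O:9]N`. Reading the two sides against each other, we see that C7-C5 breaks and C6-O9 breaks, while C6-C5 forms and C7-O9 forms. The bond between C7 and C6 is there on both sides. At the transition state the reacting atoms form a ring of four atoms.

The forecaster judged that the two migrating ends would have to pass each other over the retained bond, and it expected that passage to be costly. It reasoned that the hydroxyl group on C7 could stabilise positive charge once C7 lost its bond to C5. The forecaster expected C7-C5 to loosen early for that reason and C7-O9 to close later, since C7 should have to be nearly in position for that closure. It pictured two stages, with C7-C5 stretching in the first and the new bonds to O9 and C5 closing in the second. The forecaster expected the transition state to sit midway, since both old bonds should loosen before either new one could close.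

Now we walk the path from the reactant end, and we need our conventions on the board. What follows is electronic energy at B3LYP-D3(BJ)/def2-SVP in the gas phase wherever nothing else is named, with each barrier counted from the minimum at the reactant end of the path. Bond orders are Wiberg bond orders in the IAO basis. Our eye goes to C7 and C6, whose bonds to C5 and O9 are the ones that change. At 1% of the stretch of the path in which the bonds change the electronic energy at B3LYP-D3(BJ)/def2-SVP in the gas phase is 27.2 kcal/mol above the minimum at the reactant end of the path, with C6-C5 at 2.60 Å (bond order 0.01), C7-O9 at 2.49 Å (0.01), C7-C5 at 1.71 Å (0.89), C6-O9 at 1.69 Å (0.81).

Where does the transition state lie on this stretch? The transition state comes at 50% of the stretch of the path in which the bonds change. The blind forecast that the transition state would be central holds: the four forming and breaking bonds have made 49% of their change in bond order at the transition state, on average: by that measure (under 40% early, over 60% late) it is central; where it lies on the way, in per cent of the stretch, is another measure.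

And how high is that saddle? We write a barrier in electronic energy above the minimum at the reactant end of the path at ωB97M-V/def2-TZVP//B3LYP-D3(BJ)/def2-SVP in the gas phase that comes to 97.6 kcal/mol on the board. Right beside it goes a barrier in electronic energy above the minimum at the reactant end of the path at B3LYP-D3(BJ)/def2-SVP in the gas phase that comes to 87.8 kcal/mol. The blind forecast of 48.0 kcal/mol for the barrier in electronic energy above the minimum at the reactant end of the path at B3LYP-D3(BJ)/def2-SVP in the gas phase came out 39.8 kcal/mol too low.

Do the bonds change together or one after the other? The blind forecast that C7-C5 would change before C7-O9 along the path holds: along the path C7-C5 changes before C7-O9. On the board those two bonds get their places: C7-C5 is half changed at 39% of the stretch of the path in which the bonds change, and C7-O9 is half changed at 68% of that stretch. On the form of the path as a whole, the blind forecast that the path would run in two stages does not hold: the path runs in one stage.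

Further on, the pairs C6 with C5 and C7 with O9 take our attention, each pair being joined by a new bond. At 73% of the stretch of the path in which the bonds change the electronic energy at B3LYP-D3(BJ)/def2-SVP in the gas phase is 61.0 kcal/mol above the minimum at the reactant end of the path, with C6-C5 at 1.99 Å (bond order 0.73), C7-O9 at 1.96 Å (0.57), C7-C5 at 2.44 Å (0.04), C6-O9 at 2.43 Å (0.02). The point at 73% of that stretch is not the path's end: its energy stands 69.7 kcal/mol above the minimum at the product end of the path. For the whole step we note a reaction energy in electronic energy between the minima at the two ends of the path at B3LYP-D3(BJ)/def2-SVP in the gas phase that comes to -8.7 kcal/mol.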